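In `CN(C)C(=O)[C:4]1=[CH:9][C@@H:1](C)[C:7](=[O:5])[CH2:6]1>>CN(C)C(=O)[C:4](/[CH:9]=[CH:1]\C)=[CH2:6].[C-:7]#[O+:5]`, the bonds that have to break are C1-C7 and C6-C7, and no bond forms between atoms that are unbonded on the left. As drawn, from left to right, this step is a cheletropic loss of carbon monoxide from a cyclic ketone to a diene. The reactant is a single molecule, a five-membered cyclic ketone with one double bond in the ring. Its carbonyl carbon C7, bonded to O5, stands between C1 and C6, the two atoms it parts from. C1 is a stereocentre bearing a methyl group and a hydrogen, and C6 is a methylene carbon. C4 carries the dimethylamide group and is doubly bonded to C9. The right side holds two molecules: an open-chain diene and carbon monoxide, which consists of C7 and O5 alone. In the diene, C1-C9 rises to a double bond, C4-C6 rises to a double bond, and C9-C4 drops to a single bond that links the two. C6 is now a methylene end. C1 is no longer a stereocentre, and across C1-C9 the methyl group and C4 are drawn cis. C7-O5, drawn double in the ketone, is drawn triple in carbon monoxide, with a formal negative charge on C7 and a formal positive charge on O5. Each reaction energy is the difference between the separate, relaxed molecules of the two sides: what the product side has, less what the reactant side has; everything here is at B3LYP-D3(BJ)/def2-SVP in the gas phase, the geometries and harmonic frequencies too; in this class one molecule becomes two; free energies are for ideal gases at 298.15 K, each species at 1 atm. This step's reaction energy is 30.2 kcal/mol in electronic energy and 15.4 kcal/mol in free energy: a correction of -14.8 kcal/mol. -12.2 kcal/mol is the entropy term by itself: splitting one molecule into two trades vibration for translation and rotation; the remaining -2.6 kcal/mol of the correction comes from zero-point energy and thermal enthalpy. Class aside, over 8,144 computed steps in which one molecule becomes two, none larger than 24 non-hydrogen atoms, the middle one of the corrections is -15.1 kcal/mol; four in five stay between -17.1 kcal/mol and -13.3 kcal/mol; so a step of no known class is estimated by its electronic reaction energy less 15.1 kcal/mol, with 2.0 kcal/mol as the margin. The margin is too narrow for some kinds of splitting, though, which take off about 18 kcal/mol. Among 454 counted steps of this class the median correction is -14.8 kcal/mol; -15.3 kcal/mol to -14.1 kcal/mol holds four in five; the step told here stands inside that range. With the class known, take 14.8 kcal/mol off a further step's electronic reaction energy to get the one in free energy, with a margin of 0.7 kcal/mol, as far as that range reaches from the median; a margin here is on the correction alone, not on the reaction energy's own accuracy. On this step, by the count of molecules alone, 30.2 kcal/mol less 15.1 kcal/mol gives 15.1 kcal/mol, 0.3 kcal/mol from the computed 15.4 kcal/mol: inside the count's margin of 2.0 kcal/mol. The class's rule on this step: 30.2 kcal/mol less 14.8 kcal/mol gives 15.4 kcal/mol, which is the computed value to the tenth; the nearer estimate is the class's. B3LYP-D3(BJ)/def2-SVP puts this step's electronic reaction energy too high: on the same geometries ωB97M-V/def2-TZVP gives +25.4 kcal/mol.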